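Question: for the shift that turns `C#[C:1]/[N+:9]([C-:2]=C)=[C:4](/C)O` into `C#[C:1][C:2](=C)/[N:9]=[C:4](\C)O`, say where on the path the transition state lies, in which order the bonds change, and how high the barrier is.

The reacting atoms form a ring of three: C1, C2 and N9. In the reactant the nitrogen N9 carries a formal positive charge and holds three carbon neighbours. One is C1, the inner carbon of the ethynyl group. One is C2, a vinyl carbon drawn with a formal negative charge. The third is C4, which bears a methyl group and a hydroxyl group and is drawn with a double bond to N9. In the product the ethynyl group stands on C2, both formal charges are gone, and N9 keeps two carbon neighbours, C2 and C4. The ethynyl group therefore moves from the nitrogen to the carbon next to it. Two bonds change as drawn: C2-C1 forms, and N9-C1 breaks. The bond from N9 to C2 is the third side of the ring and stays in place on both sides of the arrow.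

Three things are open. Where does the energy reach its top? How far has each of the two bonds come there? Do they change side by side or in sequence?

Two conventions are needed for the walk along the path. On the bonds, by bond order is meant the Wiberg bond order in the IAO basis. On the energies, barriers are counted from the minimum at the reactant end of the path; unless something else is named they are given in electronic energy, in the gas phase, at B3LYP-D3(BJ)/def2-SVP.

The place to look at now is the top of the path, and there the two distances from C1, one to the carbon that receives it and one to the nitrogen that gives it up. The calculation gives the following state of the ring: 20% into the stretch of the path in which the bonds change, the electronic energy at B3LYP-D3(BJ)/def2-SVP in the gas phase stands at 24.1 kcal/mol above the minimum at the reactant end of the path; C2-C1 is 1.81 Å long (bond order 0.48), N9-C1 is 1.38 Å long (0.98). This point is the saddle point itself, for the transition state lies at 20% of the stretch of the path in which the bonds change. The climb comes out as a 24.1 kcal/mol barrier in electronic energy above the minimum at the reactant end of the path at B3LYP-D3(BJ)/def2-SVP in the gas phase. A single-point energy on the same geometries gives a 29.8 kcal/mol barrier in electronic energy above the minimum at the reactant end of the path at ωB97M-V/def2-TZVP//B3LYP-D3(BJ)/def2-SVP in the gas phase.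

Beyond the top the thing to watch is the old bond to nitrogen, and whether the bond to C2 still has any change left in it. According to the calculation, 74% into the stretch of the path in which the bonds change, the electronic energy at B3LYP-D3(BJ)/def2-SVP in the gas phase stands at 4.0 kcal/mol above the minimum at the reactant end of the path; C2-C1 is 1.43 Å long (bond order 1.07), N9-C1 is 1.64 Å long (0.53).

What remains is the question of sequence, and on it the calculation finds that along the path C2-C1 changes before N9-C1.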